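`[N:6]1(CCN2C(=O)[C@H]3CCCCN3C2=O)CCN(CC1)c1ccccc1.C=C[CH2:1][Br:5]`

Let's begin with two bonds, N6-C1 and C1-Br5, and with the reaction as drawn: `[N:6]1(CCN2C(=O)[C@H]3CCCCN3C2=O)CCN(CC1)c1ccccc1.C=C[CH2:1][Br:5]>>[C@@H]12C(=O)N(C(N1CCCC2)=O)CC[N+:6]1(CCN(c2ccccc2)CC1)[CH2:1]C=C.[Br-:5]`. N6-C1 forms, and C1-Br5 breaks. The drawing shows an SN2 attack on an alkyl halide by a tertiary amine. What can you read off the structures? N6 is the ring nitrogen of the substrate that bears the two-carbon chain, while the other nitrogen of that ring carries the phenyl group. C1 is the methylene carbon of the allyl bromide, bonded to Br5. In the product N6 has a formal positive charge, and Br5 stands alone as bromide.

So what is the barrier? That question has a second one inside it: which kind of energy do you quote, and from which zero? So that you can read each figure: barriers start from the separated molecules, in gas-phase electronic energy, except where stated. OrbMol v2 (a neural network potential) gave the geometries and energies. On this convention the calculation gives a barrier that comes to 23.3 kcal/mol above the separated molecules, in electronic energy. The path was traced from one initial conformer.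

Now change the kind of energy. What is the effect of moving to free energy? The treatment after Grimme gives each vibration an entropy between that of a harmonic oscillator and that of a free rotor, the softer the vibration the closer to the rotor, while zero-point energy and enthalpy stay harmonic. Free energy (low modes treated after Grimme, at 298 K and 1 atm) instead of electronic energy raises the barrier counted from the separate molecules by 15.2 kcal/mol. For the same saddle point you then quote a barrier that comes to 38.5 kcal/mol above the separated molecules, in free energy.

And the zero? Two partners offer you two: the separated molecules, and the minimum that the pair forms at the reactant side. Return to the first kind of energy, take that minimum, and you read a barrier that comes to 31.4 kcal/mol above the partners' complex, in electronic energy. Counting from the partners' complex instead of the separated molecules adds 8.1 kcal/mol to the electronic barrier. Make the same turn to the other kind of energy and you read a barrier that comes to 33.1 kcal/mol above the complex of the two partners, in free energy. The potential aims to copy ωB97M-V in def2-TZVPD.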